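For the reaction `C[N:6](C)[CH:8](C)[NH:7][C:4](=O)O>>[H]/[N:7]=[CH:8]\C.C[N:6](C)[C:4](=O)O`, how high is the barrier in each of two kinds of calculation, where does it stand among the steps of its class, and what is to be allowed for on a next step of that class?

N6-C4 has to be made, and N7-C4 and C8-N6 have to be broken. A carbon-nitrogen bond forms, two carbon-nitrogen bonds break and a carbon-nitrogen single bond becomes a double bond: this step and the other members of its class, steps that start from one molecule, taken from a public data set and computed anew, share this pattern of bonds. The class takes in which changing bonds share an atom and leaves out all else in a structure; in size the members go up to 10 non-hydrogen atoms.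

The reactant `C[N:6](C)[CH:8](C)[NH:7][C:4](=O)O` is one open-chain molecule in which a single carbon, C8, stands between two nitrogens. Besides N6 and N7, C8 bears a methyl group and a hydrogen. N6 is an amine nitrogen with two methyl groups, and N7 bears one hydrogen and the carbonyl carbon C4. C4 carries a doubly bonded oxygen and a hydroxyl group. At the saddle point the reacting atoms N6, C4, N7 and C8 form a ring of four atoms. The step gives two molecules. In the imine `[H]/[N:7]=[CH:8]\C`, C8-N7 rises to a double bond, and N7 now bears a hydrogen as its one substituent. In dimethylcarbamic acid `C[N:6](C)[C:4](=O)O`, the new bond N6-C4 joins the nitrogen with its two methyl groups to the carbon of the acid group.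

The geometries come from B3LYP-D3(BJ)/def2-SVP; the barriers, electronic energies in the gas phase, count from the minimum at the reactant end of the path. At B3LYP/def2-SVP this step's barrier is 61.0 kcal/mol, at B3LYP-D3(BJ)/def2-SVP 59.8 kcal/mol: a move by -1.2 kcal/mol. Its class, 162 steps computed alike, has a median of -0.7 kcal/mol for that change, with eight of ten from -1.6 kcal/mol to +0.2 kcal/mol: this step lies inside that span. The class moves by -0.7 kcal/mol in the median, by less than its allowance; on a single step the median may help or not; for a next step computed alike expect the barrier at B3LYP-D3(BJ)/def2-SVP within 0.9 kcal/mol of its barrier at B3LYP/def2-SVP plus the class's median: of the steps counted, eight of ten or more bear that out. This step's own barriers, 61.0 kcal/mol at B3LYP/def2-SVP and 59.8 kcal/mol at B3LYP-D3(BJ)/def2-SVP, differ by 1.2 kcal/mol; the class's median added gives a sum of 60.3 kcal/mol, 0.5 kcal/mol away: within the allowance. This step belongs to the 162 steps counted.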